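The reacting atoms carry their groups in plain view in `O=[N+]([O-])c1ccc([N:6]=[N+:9]=[N-:2])cc1` and `CO/[CH:1]=[CH:5]/C`: the aryl ring stands on N6, the methoxy group on C1 and the methyl group on C5, while N9 and N2 bear no substituent. Formally, N9 carries the positive charge and N2 the negative one. Joined, the two molecules give `CO[C@@H:1]1[C@@H:5](C)[N:2]=[N:9][N:6]1c1ccc([N+](=O)[O-])cc1`: N6-C1 and N2-C5 form, C1-C5 and N6-N9 each drop to a single bond, and a ring of five atoms closes.

The second member of the pair starts from `[N-:2]=[N+:9]=[N:6]c1ccc(Cl)cc1` and the same partner. The one change lies in the group on N6, 4-nitrophenyl in one member and 4-chlorophenyl in the other. N6 is an atom that gains a bond, and the aryl group as a whole sits directly on it. The nitro group and the chlorine atom that tell the members apart stand further off, at the ring position opposite the carbon bonded to N6.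

What does this change do to the barrier? What does it do at the transition state, to N6-C1 on the atom that bears the aryl group and to N2-C5 at the other end of the nitrogen chain? And where does the step end?

Unless the sentence names something else, read every energy as electronic energy at ωB97M-V/def2-TZVP on geometries from B3LYP-D3(BJ)/def2-SVP in the gas phase and every barrier as measured from the separated molecules. In the calculation, going from the 4-chlorophenyl member to the 4-nitrophenyl member lowers the barrier in electronic energy above the separated molecules at ωB97M-V/def2-TZVP//B3LYP-D3(BJ)/def2-SVP in the gas phase by 1.5 kcal/mol, from 19.1 kcal/mol to 17.6 kcal/mol.

The transition states come next, each member on its own. The charges are IAO charges and the bond orders are of Wiberg's kind, in the IAO basis, at B3LYP-D3(BJ)/def2-SVP. The group was changed on N6. The bond to ask about next is N6-C1, and N2-C5 stands beside it as the other new bond. Which of the two has the greater share of its change behind it? At the transition state of the 4-nitrophenyl member, N6-C1 is less advanced than N2-C5. Turning to the 4-chlorophenyl member, N2-C5 is further along than N6-C1 at the transition state of the 4-chlorophenyl member. Bond by bond and atom by atom, the two members are about the same in the share of its change in bond order that N6-C1 has made, the share of its change in bond order that N2-C5 has made, the charge on N6, the charge on N2, the charge on C1 and the charge on C5, all at the transition state. Along the path, the transition state is early in both members.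

Both steps end in a ring of five atoms, with the methoxy carbon C1 bonded to N6. What energy separates that ring from the starting molecules? The reaction energy in electronic energy between the separate, relaxed molecules of the two sides at ωB97M-V/def2-TZVP//B3LYP-D3(BJ)/def2-SVP in the gas phase for the 4-chlorophenyl member, -34.2 kcal/mol, and that for the 4-nitrophenyl member, -35.1 kcal/mol, are about the same.

How far does the effect on the barrier hang on the method? The barrier in electronic energy above the separated molecules at B3LYP-D3(BJ)/def2-SVP in the gas phase for the 4-nitrophenyl member, 10.4 kcal/mol, is lower than that for the 4-chlorophenyl member, 12.2 kcal/mol.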